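Notes to self, reading the groups at the reacting atoms off `[CH:7]#[N+:2][CH2-:3].CC(C)(C)OC[C:5]#[CH:9]>>CC(C)(C)OC[C:5]1=[CH:9][CH2:3][N:2]=[CH:7]1`: C5 carries a methylene group whose oxygen bears a tert-butyl group, C9 carries one hydrogen, C7 carries one hydrogen, and C3 is a methylene carbon. The step drawn here, read from left to right, is a 1,3-dipolar cycloaddition of a nitrile ylide to an alkyne.

On the left, the nitrile ylide is a chain of three heavy atoms: C7 is triple-bonded to N2, N2 has a formal positive charge, and C3 has a formal negative charge. The other reactant is a terminal alkyne, with C5 and C9 as its two triple-bonded carbons and the ether oxygen one methylene group away from C5. The product is a neutral five-membered ring carrying the ether side chain. Two bonds are new on the product side: C7-C5 forms and C3-C9 forms. No bond is gone as drawn, and no atom leaves its partner. C5-C9 is a triple bond in the alkyne and a double bond in the product, and the triple bond between carbon and nitrogen in the ylide is a double bond in the ring. C5 carries the side chain, and C3 is the ring's methylene carbon, bonded to N2 and C9.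

Each reaction energy is taken between the separate, relaxed molecules of the two sides; electronic energies in the gas phase are used throughout; the two levels differ in how the energy is computed, not in the structures: the geometries are those of B3LYP-D3(BJ)/def2-SVP. From M06-2X/def2-TZVP to ωB97M-V/def2-TZVP this step's reaction energy goes from -92.6 kcal/mol to -97.0 kcal/mol, a shift of -4.4 kcal/mol. Within the class, over 296 counted steps, shifts run from -5.7 kcal/mol to -4.2 kcal/mol in eight cases of ten, with a median of -4.8 kcal/mol; among those counted, this step lies inside that span. Given a further step of the class, take 4.8 kcal/mol off its reaction energy at M06-2X/def2-TZVP to estimate the one at ωB97M-V/def2-TZVP, give or take 0.9 kcal/mol, as far as that span reaches from the median; it is the shift's spread that the margin measures: how near either level comes to the true value is another matter. Applied to this step, the rule turns -92.6 kcal/mol into -97.4 kcal/mol (less 4.8 kcal/mol); the value computed at ωB97M-V/def2-TZVP is -97.0 kcal/mol; the two values lie 0.4 kcal/mol apart, inside the margin.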